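Before any figure is quoted, what is there to read from the drawing? The diene `[CH2:1]=[CH:7][C:4](=[CH2:9])Cl` carries chlorine on C4, an inner carbon, while C1 and C9 are its two methylene ends. The partner `[CH2:2]=[C:5](Br)C(=O)OC` has both a bromine and a methyl ester group on C5, and C2 is a bare methylene end. Two bonds form, C1-C5 and C9-C2. C7-C4 rises to a double bond. C1-C7, C4-C9 and C5-C2 each drop to a single bond. The product `COC(=O)[C@]1(Br)CC=C(Cl)CC1` is a six-membered carbocycle. At the saddle point the reacting atoms form a ring of six atoms, endo, with the diene s-cis.

How high is the barrier, and which quantity is meant by that word? A convention has to be fixed at this point: energies are given in electronic energy at ωB97M-V/def2-TZVP//B3LYP-D3(BJ)/def2-SVP in the gas phase, unless something else is named, and a barrier is counted from the separated molecules. Under that convention the calculation finds a barrier of 16.3 kcal/mol in electronic energy above the separated molecules at ωB97M-V/def2-TZVP//B3LYP-D3(BJ)/def2-SVP in the gas phase.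

What happens once the nuclei are allowed their vibrations? Zero-point energy is the vibrational energy that a molecule keeps even in its lowest vibrational state. With it included, the result is a barrier of 17.8 kcal/mol in electronic energy with zero-point energy above the separated molecules at ωB97M-V/def2-TZVP//B3LYP-D3(BJ)/def2-SVP in the gas phase. And with thermal terms? On that count the same saddle point stands at a barrier of 17.3 kcal/mol in enthalpy above the separated molecules at ωB97M-V/def2-TZVP//B3LYP-D3(BJ)/def2-SVP in the gas phase. What does free energy make of two molecules becoming one? Here the computed value is a barrier of 31.0 kcal/mol in free energy (harmonic, 1 atm) above the separated molecules at ωB97M-V/def2-TZVP//B3LYP-D3(BJ)/def2-SVP in the gas phase. Does the standard state matter? Changing it gives a barrier of 29.1 kcal/mol in free energy (harmonic, 1 M) above the separated molecules at ωB97M-V/def2-TZVP//B3LYP-D3(BJ)/def2-SVP in the gas phase. How are the low modes handled? With the other treatment one obtains a barrier of 31.7 kcal/mol in free energy (low modes after Grimme, 1 atm) above the separated molecules at ωB97M-V/def2-TZVP//B3LYP-D3(BJ)/def2-SVP in the gas phase, and at the other standard state a barrier of 29.8 kcal/mol in free energy (low modes after Grimme, 1 M) above the separated molecules at ωB97M-V/def2-TZVP//B3LYP-D3(BJ)/def2-SVP in the gas phase.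

What does the choice of functional and basis do when the geometries are left alone? The comparison is direct: with the saddle point and the minima on both sides kept as optimised at B3LYP-D3(BJ)/def2-SVP, the barrier in electronic energy above the separated molecules in the gas phase comes to 8.9 kcal/mol at B3LYP-D3(BJ)/def2-SVP, 18.7 kcal/mol at B3LYP/6-31G(d), 9.9 kcal/mol at PBE0-D3(BJ)/def2-TZVP, 13.4 kcal/mol at ωB97X-D/def2-SVP and 16.3 kcal/mol at ωB97M-V/def2-TZVP. How do two of these stand against the geometry's own level? For one of them, set against B3LYP-D3(BJ)/def2-SVP, B3LYP/6-31G(d)//B3LYP-D3(BJ)/def2-SVP raises the barrier, counted from the separated molecules, by 9.9 kcal/mol, both in electronic energy in the gas phase. For the other, set against B3LYP-D3(BJ)/def2-SVP, ωB97X-D/def2-SVP//B3LYP-D3(BJ)/def2-SVP raises the barrier, counted from the separated molecules, by 4.5 kcal/mol, both in electronic energy in the gas phase.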